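`C[C:7]1=[N+:8]([O-:4])CCC1.C[N:9]=[CH2:3]`

Bonds first: which have to be made and which broken among C7, N8 and O4 of one molecule and C3 and N9 of the other? Here is the reaction as drawn: `C[C:7]1=[N+:8]([O-:4])CCC1.C[N:9]=[CH2:3]>>C[C@@:7]12CCC[N:8]1[O:4][CH2:3][N:9]2C`. As drawn, from left to right, this step is a 1,3-dipolar cycloaddition of a nitrone to an imine.

Start on the left, with you reading atom by atom. The nitrone `C[C:7]1=[N+:8]([O-:4])CCC1` is a five-membered ring with one nitrogen in it. In that molecule, C7 carries a methyl group and a double bond to N8. What about the charges? N8 has the formal positive charge, and O4, attached to N8, has the formal negative one. The imine `[CH2:3]=[N:9]C` is a small molecule: N9 carries a methyl group and a double bond to C3, and C3 is a methylene end.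

Now the right side. What is new there? C7-N9 forms, and O4-C3 forms. What is gone? The drawing shows no bond cut entirely: C7-N8 drops to a single bond, and N9-C3 drops to a single bond. The product `C[N:9]1[CH2:3][O:4][N:8]2CCC[C@@:7]12C` is a pair of five-membered rings sharing one bond. Which bond do they share? It is C7-N8. Look again at the charges: neither N8 nor O4 carries a formal charge in the product. And C7, still bearing its methyl group, is now a stereocentre, drawn with one definite configuration.

Each reaction energy is the difference between the separate, relaxed molecules of the two sides: what the product side has, less what the reactant side has; in this class two molecules become one; the level is B3LYP-D3(BJ)/def2-SVP in the gas phase, for geometries and harmonic frequencies too; 298.15 K, every species an ideal gas at 1 atm. The electronic reaction energy of this step, -18.0 kcal/mol, becomes -0.2 kcal/mol in free energy: the correction amounts to +17.8 kcal/mol. The entropy term alone comes to +14.9 kcal/mol: the product is one molecule where two moved and turned freely, and that motion is now vibration; the remaining +2.9 kcal/mol of the correction comes from zero-point energy and thermal enthalpy. Over 22,021 computed steps of every class in which two molecules become one (up to 28 non-hydrogen atoms), the middle one of the corrections is +18.1 kcal/mol; four in five stay between +16.1 kcal/mol and +19.7 kcal/mol; without a class to go by, the estimate is the electronic reaction energy plus 18.1 kcal/mol, give or take 2.0 kcal/mol. That count is mostly of cycloadditions, though, and a whole class of any kind can lie outside its margin, often at about 15 kcal/mol. In this one class 73 steps are counted: median correction +17.6 kcal/mol, four fifths of them between +17.0 kcal/mol and +18.6 kcal/mol; the step told here stands inside that range. The class's rule gives a further step's reaction energy in free energy as its electronic reaction energy plus 17.6 kcal/mol, give or take 1.0 kcal/mol, that range's farthest reach from its median; the margins told here describe the correction's spread, not the reaction energy's accuracy. This step by the coarser rule: 0.1 kcal/mol, against -0.2 kcal/mol from the calculation, a gap of 0.3 kcal/mol, inside that rule's margin of 2.0 kcal/mol. With the class known, -18.0 kcal/mol plus 17.6 kcal/mol comes to -0.4 kcal/mol, which leaves 0.2 kcal/mol to the computed -0.2 kcal/mol, inside the class's margin of 1.0 kcal/mol; on this step the class's rule is the closer of the two.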